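`CC[N:5]([SiH3:2])[C:8](C)=[O:9]>>CC/[N:5]=[C:8](\C)[O:9][SiH3:2]`

`CC(C)(C)[N:5]([C:8](C)=[O:9])[SiH3:2]>>CC(C)(C)/[N:5]=[C:8](\C)[O:9][SiH3:2]`

The two reactions shown share their class: either one, taken from left to right as drawn, is a 1,3-shift of a silyl group from nitrogen to oxygen.

The one group changed between the two reactions is the group on N5: ethyl in the ethyl member, tert-butyl in the tert-butyl member. On the left-hand side of both stands an amide with a silyl group on its nitrogen: N5 is bonded to Si2 and to C8, and C8 carries a double bond to O9. On the right-hand side the silyl group stands on O9. The right-hand side has the Si2-O9 bond, which the left-hand side lacks, and the Si2-N5 bond is gone. N5-C8 rises to a double bond and C8-O9 drops to a single bond. On each side the varied group stands directly on N5, an atom whose bonds change.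

Neither the kind of energy nor the medium changes: each number is an electronic reaction energy in the gas phase; two reaction energies within 1.0 kcal/mol of each other are too close to call; otherwise the more negative one is named as the lower; a reaction energy is, for both members, the difference between the reactant and the product, each at its lowest located minimum, left-hand side subtracted from right-hand side; at neither level is a structure relaxed again: reactants and products stand as optimised at B3LYP-D3(BJ)/def2-SVP.

The ethyl member's reaction energy at B3LYP-D3(BJ)/def2-SVP amounts to 5.8 kcal/mol, the tert-butyl member's to -0.1 kcal/mol, so that the tert-butyl member lies 5.9 kcal/mol lower.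

Taken at B3LYP-D3(BJ)/def2-TZVP, the reaction energy is 4.0 kcal/mol in the ethyl member's case and -1.7 kcal/mol in the tert-butyl member's: a difference of 5.7 kcal/mol, and the tert-butyl member lies lower.

The difference, the tert-butyl member's reaction energy less the ethyl member's, is itself a reaction energy: that of a formal exchange, the tert-butyl member's reaction run forwards and the ethyl member's run backwards.

Between B3LYP-D3(BJ)/def2-SVP and B3LYP-D3(BJ)/def2-TZVP the shifts in reaction energy are -1.8 kcal/mol for the ethyl member, -1.6 kcal/mol for the tert-butyl member; the difference reads -5.9 kcal/mol at B3LYP-D3(BJ)/def2-SVP and -5.7 kcal/mol at B3LYP-D3(BJ)/def2-TZVP and so changes by 0.2 kcal/mol.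

From 171 reactions of this class 244 pairs were formed and counted: this change of level shifts a reaction energy by 1.7 kcal/mol and the difference within a pair by 0.2 kcal/mol, median sizes; in eight pairs out of ten the difference changes by at most 0.6 kcal/mol; a lower member is named at B3LYP-D3(BJ)/def2-SVP in 119 pairs; at B3LYP-D3(BJ)/def2-TZVP that member stays lower in 104, gives way in none, and the call is too close in 15; that count includes this pair.

If a further pair from the class is to be judged, the difference at B3LYP-D3(BJ)/def2-SVP serves as the estimate at B3LYP-D3(BJ)/def2-TZVP, to within 0.6 kcal/mol eight times out of ten; the lower member stays the lower in 104 of 119 pairs that can be ranked; single reaction energies are shifted at least twice as much, 1.7 kcal/mol against 0.2 kcal/mol in the median; whether either level is right in itself, these counts do not say.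

This pair: a change of 0.2 kcal/mol in the difference, within the 0.6 kcal/mol that covers eight pairs in ten; the tert-butyl member stays the lower member, at B3LYP-D3(BJ)/def2-SVP and at B3LYP-D3(BJ)/def2-TZVP.

How often such an estimate holds was counted on some computed cases of the class; for further cases it may hold less often.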